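What happens, bond by bond and in energy, along the path of the step `CC(C)c1ccc[n:3][c:2]1[N:5]=[N+:8]=[N-:9]>>CC(C)c1ccc[n:3]2[c:2]1[n:5][n:8][n:9]2`?

The step drawn here, read from left to right, is an azide-tetrazole ring closure.

At the reactant end of the path the molecule is `CC(C)c1ccc[n:3][c:2]1[N:5]=[N+:8]=[N-:9]`, a pyridine ring with an azide chain and an isopropyl group on neighbouring ring carbons. The ring nitrogen is N3. Its neighbour C2 carries the azide chain through N5, and the chain runs on through N8, which bears the formal positive charge, to N9, which bears the formal negative charge. N5, N8 and N9 are drawn as a chain of two double bonds. The isopropyl group stands on the other ring neighbour of C2. N3 and N9 share no bond here: the two atoms are linked only through C2, N5 and N8.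

The right-hand structure is `CC(C)c1ccc[n:3]2[n:9][n:8][n:5][c:2]12`, with a five-membered ring fused to the six-membered ring. It bears no formal charges. Both sides hold the same atoms, and nothing enters or leaves. The atoms of the new ring are N3, C2, N5, N8 and N9. Reading the two structures against each other, one new bond appears: N3-N9 forms and closes the ring. No bond breaks.

In what follows, by bond order is meant the Wiberg bond order in the IAO basis, by charge the IAO charge. By that measure other bonds change as well: C2-N5 goes up in order and N8-N9 goes down in order, though in the Kekulé form of the product N8-N9 is still a double bond and N5-N8 has dropped to a single bond.

The open matters can now be put as questions. What shape has the path? Where on the stretch in which the bonds change does the transition state lie? How far has N3-N9 come at that point? How high is the barrier? And how does the product end lie against the reactant end?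

From here on, barriers are counted from the minimum at the reactant end of the path; unless something else is named they are given in electronic energy, in the gas phase, at B3LYP-D3(BJ)/def2-SVP. As to the shape, the path runs in one stage.

The atoms to watch along this path are N3 and N9, the two partners of the new bond. The transition state lies at 44% of the stretch of the path in which the bonds change. The saddle point is the place to look at the distance between them: at 44% of the stretch of the path in which the bonds change the electronic energy at B3LYP-D3(BJ)/def2-SVP in the gas phase is 18.8 kcal/mol above the minimum at the reactant end of the path, with N3-N9 at 2.02 Å (bond order 0.41). Judged by how far the bond changes have come, the transition state is early.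

The climb to this saddle point comes out as a barrier of 18.8 kcal/mol in electronic energy above the minimum at the reactant end of the path at B3LYP-D3(BJ)/def2-SVP in the gas phase, and beside it stands a barrier of 18.8 kcal/mol in electronic energy above the minimum at the reactant end of the path at ωB97M-V/def2-TZVP//B3LYP-D3(BJ)/def2-SVP in the gas phase.

The next place to look is the closing ring, again at N3-N9: at 96% of the stretch of the path in which the bonds change the electronic energy at B3LYP-D3(BJ)/def2-SVP in the gas phase is 3.0 kcal/mol above the minimum at the reactant end of the path, with N3-N9 at 1.46 Å (bond order 1.08). At 96% of that stretch the path is not yet at its end: the energy there lies 4.8 kcal/mol above the minimum at the product end of the path. The step comes out with a reaction energy of -1.8 kcal/mol in electronic energy between the minima at the two ends of the path at B3LYP-D3(BJ)/def2-SVP in the gas phase.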